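`C[CH:1]=[N+:6]=[N-:3].C[C:5](C)=[CH2:9]`

Two bonds have to be made here: C1-C9 forms between the carbon that carries the two nitrogens and the methylene end of the partner, and N3-C5 forms between the end nitrogen and the carbon that bears two methyl groups. C1-N6 drops to a single bond. C9-C5 drops to a single bond. Nothing is broken outright as drawn, and N6 and N3 stay joined, with a double bond drawn between them at both ends of the reaction.

The whole change is `C[CH:1]=[N+:6]=[N-:3].C[C:5](C)=[CH2:9]>>C[C@H:1]1[N:6]=[N:3][C:5](C)(C)[CH2:9]1`. One partner is diazoethane, `C[CH:1]=[N+:6]=[N-:3]`. Its C1 carries a methyl group, a hydrogen and the chain of two nitrogens, with N6 in the middle bearing the formal positive charge and N3 at the end bearing the formal negative charge. The other partner is isobutene, `C[C:5](C)=[CH2:9]`. Its C5 carries two methyl groups, and C9 is a plain methylene end with two hydrogens. Those three methyl groups are the only groups on the carbons that react; everything else there is hydrogen.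

The product is `C[C@H:1]1[N:6]=[N:3][C:5](C)(C)[CH2:9]1`, a neutral five-membered ring with two adjacent nitrogens. Walking round it from C1, the ring runs through N6, N3, C5 and C9 and back to C1. C1 keeps its methyl group and its hydrogen, and with four different neighbours it is a stereocentre. C5 keeps both methyl groups and has no hydrogen. C9 stays a methylene, now sitting in the ring between those two carbons. The formal charges are gone, and every atom of both partners ends up in this one ring compound.

For this reaction's class there is a card, counted over 55 reactions that we computed ourselves; as drawn, each is a 1,3-dipolar cycloaddition of a diazo compound to an alkene, and each has a path that joins its two ends; all of them are computed here along the path that bonds the substituted carbon of the alkene to the nitrogen end of the dipole, pair a diazo compound with a 1,1-disubstituted alkene, and vary in the group on the diazo carbon and in the second group on the carbon that bears a methyl group. At ωB97M-V/def2-TZVP//B3LYP-D3(BJ)/def2-SVP in the gas phase, all energies are electronic; a barrier counts from the separated molecules. From 11.4 kcal/mol to 22.4 kcal/mol run the middle eight tenths of the card's barriers; the median of all is 16.9 kcal/mol. With each member left out in turn, the median of the others misses its barrier by 3.8 kcal/mol on the mean and comes within two kcal/mol for 31% of them. Made without this reaction, the estimate is 16.9 kcal/mol. The calculation gives a barrier of 15.8 kcal/mol. That lies inside the span of the card's middle eight tenths. The estimate missed by 1.1 kcal/mol, too high; that is smaller than the card's mean error of 3.8 kcal/mol. At the saddle point, C1-C9 measures 2.11 Å to 2.24 Å in eight of ten of the card's reactions, 2.19 Å by the card's estimate and 2.25 Å in the calculation; N3-C5 measures 2.21 Å to 2.47 Å in eight of ten of the card's reactions, 2.33 Å by the card's estimate and 2.32 Å in the calculation. By how far its bonds have changed, this is an early transition state.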